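A hydrogen hopping to the neighbouring atom: that, I gather, was what the forecaster pictured on seeing the structures. Let me set the case up for myself. The reactant is `CCN=C(C)C`. The product is `C[CH-][NH+]=C(C)C`. With labels the whole step is `C[C:8](C)=[N:4][CH2:3]C>>C[C:8](C)=[NH+:4][CH-:3]C`. H3 sits on C3. C3 is bonded to N4. N4 is doubly bonded to C8, and C8 carries two methyl groups. C3-H3 breaks. N4-H3 forms. As drawn, the product has a formal negative charge on C3 and a formal positive charge on N4. H3, C3 and N4 make a ring of three atoms at the transition state. C8 stands outside that ring.

Now the forecast, step by step. The forecaster reasoned that the charge-separated product should lie well above the neutral starting molecule. It reasoned that a saddle point on such a climb should look like the product. The forecaster pictured H3 passing through a tight triangle with C3 and N4. It thought that the two bonds to H3 would meet at a poor angle, so that H3 would be weakly bound to both partners. The methyl groups were expected to help only slightly at either end. The forecaster argued that the absence of any surrounding medium would leave the separated charges without support. The barrier should therefore be large, it concluded. It expected H3 to stand closer to N4 than to C3 at the saddle point.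

I turn to the calculation. Geometry comes before energy. I start with the bond to carbon. The optimised structures show C3-H3 at 1.11 Å at the reactant end of the path and C3-H3 at 1.45 Å at the transition state. On this distance, the forecast of 1.40 Å for C3-H3 is 0.05 Å shorter than the calculated value and counts as a hit. Then the bond to nitrogen. The saddle point has N4-H3 at 1.16 Å, and the path finishes with N4-H3 at 1.02 Å at the product end of the path. The blind forecast of 1.28 Å for N4-H3 at the transition state is 0.12 Å longer than the calculated value and counts as a hit.

How far have the bonds come? I need a convention for that: by bond order is meant the Wiberg bond order in the IAO basis, by charge the IAO charge, at B3LYP-D3(BJ)/def2-SVP. The migrating hydrogen shows a bond order of 0.55 for N4-H3 at the transition state and a bond order of 0.33 for C3-H3. The skeleton also responds, with a bond order of 1.16 for C3-N4 and a bond order of 1.53 for C8-N4. In terms of progress, N4-H3 stands at 63% of its change in bond order, and C3-H3 stands at 65% of its change in bond order. The calculation also finds a synchronicity of 0.98 at the transition state. As for the course of the path, the path has a single stage. Where the saddle point lies along it: the blind forecast that the transition state would be late holds: the transition state is late.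

A look at the charges next. H3 carries a charge of 0.13 e on H3 at the reactant end of the path and a charge of 0.29 e on H3 at the transition state. C3 carries a charge of -0.12 e on C3 at the reactant end of the path and a charge of -0.20 e on C3 at the transition state.

Energy is what remains. The convention: energies are given in electronic energy at ωB97M-V/def2-TZVP//B3LYP-D3(BJ)/def2-SVP in the gas phase, unless something else is named, and a barrier is counted from the minimum at the reactant end of the path. The two minima are separated by a reaction energy of 37.7 kcal/mol in electronic energy between the minima at the two ends of the path at ωB97M-V/def2-TZVP//B3LYP-D3(BJ)/def2-SVP in the gas phase. What does the climb cost? I check the geometry level to begin with, which has a barrier of 68.6 kcal/mol in electronic energy above the minimum at the reactant end of the path at B3LYP-D3(BJ)/def2-SVP in the gas phase. A second functional yields a barrier of 72.7 kcal/mol in electronic energy above the minimum at the reactant end of the path at M06-2X/def2-TZVP//B3LYP-D3(BJ)/def2-SVP in the gas phase. The reference value is a barrier of 74.4 kcal/mol in electronic energy above the minimum at the reactant end of the path at ωB97M-V/def2-TZVP//B3LYP-D3(BJ)/def2-SVP in the gas phase. For the height of the climb, the blind forecast of 62.0 kcal/mol for the barrier in electronic energy above the minimum at the reactant end of the path at ωB97M-V/def2-TZVP//B3LYP-D3(BJ)/def2-SVP in the gas phase lies 12.4 kcal/mol under the calculated value.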